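Student: Which bonds change when this sulfine meets this alkyne, and how high is the barrier of the step?

Tutor: Begin with what sits on the reacting atoms in the drawing: `C[C:7](C)=[S+:3][O-:1].C[C:5]#[C:4]c1cccc(Cl)c1>>C[C:7]1(C)[S:3][O:1][C:5](C)=[C:4]1c1cccc(Cl)c1`. As drawn, from left to right, this step is a 1,3-dipolar cycloaddition of a sulfine (a thiocarbonyl oxide) to an alkyne. In the sulfine, `C[C:7](C)=[S+:3][O-:1]`, C7 carries two methyl groups and a double bond to S3, and S3 carries O1, with the formal plus charge on S3 and the formal minus charge on O1. In the alkyne, `C[C:5]#[C:4]c1cccc(Cl)c1`, C5 and C4 share the triple bond; C5 carries a methyl group, and C4 carries a phenyl ring with a chlorine meta to the alkyne. The sulfine reacts through its chain of three atoms, C7, S3 and O1, and the alkyne through C5 and C4. Two new bonds form: C7-C4 joins the carbon with the two methyl groups to the aryl-bearing alkyne carbon, and O1-C5 joins the oxygen to the methyl-bearing alkyne carbon. C7-S3 drops to a single bond, and C4-C5 drops to a double bond. The product, `C[C:5]1=[C:4](c2cccc(Cl)c2)[C:7](C)(C)[S:3][O:1]1`, is a ring of five atoms in the order C7, S3, O1, C5, C4, and its sulfur and oxygen carry no formal charge. In it C7 has four single bonds: two to methyl groups, one to S3 and one to C4.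

The structures are the gas-phase ones throughout, and a solvent model is laid on them in single-point calculations; a barrier is counted from the separated molecules; the level is B3LYP-D3(BJ)/def2-SVP throughout, and the kind of energy is electronic. From the gas phase to a conductor-like polarizable continuum model of toluene this step's barrier goes from 12.3 kcal/mol to 14.6 kcal/mol, a shift of +2.3 kcal/mol with the change of medium. Across the 695 steps counted in this class, the median shift of the barrier is +1.7 kcal/mol; eight of ten lie between +0.9 kcal/mol and +2.3 kcal/mol; this step is one of the counted; it lies at the upper edge of that span. When a further step of the class is taken up, to get the barrier in the conductor-like model of toluene, add 1.7 kcal/mol to the one in the gas phase; the margin on that is 0.8 kcal/mol, the span's greatest distance from the median; the margin tells how well the one medium's barrier can stand in for the other's, nothing on the continuum model's accuracy. Taking this step as the case, 12.3 kcal/mol plus 1.7 kcal/mol is 14.0 kcal/mol; in the conductor-like model of toluene the calculation finds 14.6 kcal/mol; the two lie 0.6 kcal/mol apart, inside the margin; had nothing been added, 2.3 kcal/mol would lie between the two. A basis as small as def2-SVP describes oxidised sulfur poorly. On the same geometries the more reliable ωB97M-V/def2-TZVP gives this step a gas-phase barrier of 22.5 kcal/mol.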